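In `C[C:10](=[O:6])[CH:7]=[C:8]=[O:4].C1CC1[CH:3]=[O:1]>>C[C:10]1=[CH:7][C:8](=[O:4])[O:1][C@H:3](C2CC2)[O:6]1`, a methyl group sits on C10, and C10 is bonded to O6 and to C7. The aldehyde carbon C3 of `[O:1]=[CH:3]C1CC1` carries a cyclopropyl ring and a hydrogen. The second member replaces the methyl group on C10 by a trifluoromethyl group, as in `FC(F)(F)[C:10]([CH:7]=[C:8]=[O:4])=[O:6]`, and keeps the same aldehyde. Two bonds form, O6-C3 and C8-O1. C10 takes part in neither of them: it lies next to O6 and two bonds from C8, and the varied group stands on it. Read from the drawing, O6-C10 drops to a single bond and C10-C7 rises to a double bond. C7-C8 drops to a single bond, and C3-O1 drops to a single bond. The product `CC1=CC(=O)O[C@H](C2CC2)O1` contains a six-membered ring, and its trifluoromethyl counterpart `O=C1C=C(C(F)(F)F)O[C@@H](C2CC2)O1` contains the same ring.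

The forecaster reasoned that the attack of O1 on C8 would be the leading interaction. A methyl group on C10 would donate weakly, which should make C8 less electrophilic and slow that attack. A trifluoromethyl group should pull density out of the acyl carbonyl and the conjugated ketene unit, which would make C8 more electrophilic toward O1. The same pull should make O6 less nucleophilic toward C3, but the forecaster judged that the attack of O1 on C8 would weigh more. The forecaster expected the trifluoromethyl member to have the lower barrier and put a size on the gap between the two. Unless something else is named, an energy here is an electronic energy at ωB97M-V/def2-TZVP on geometries from B3LYP-D3(BJ)/def2-SVP in the gas phase, and a barrier is counted from the separated molecules. The blind forecast that the trifluoromethyl member would have the lower barrier holds: the barrier in electronic energy above the separated molecules at ωB97M-V/def2-TZVP//B3LYP-D3(BJ)/def2-SVP in the gas phase for the trifluoromethyl member, 0.4 kcal/mol, is lower than that for the methyl member, 3.0 kcal/mol. From one member to the other, the barrier in electronic energy above the separated molecules at ωB97M-V/def2-TZVP//B3LYP-D3(BJ)/def2-SVP in the gas phase of the trifluoromethyl member lies 2.6 kcal/mol below that of the methyl member. For the size of that gap, the blind forecast of 2.5 kcal/mol for the gap by which the trifluoromethyl member would lie below the other, both barriers taken in electronic energy above the separated molecules at ωB97M-V/def2-TZVP//B3LYP-D3(BJ)/def2-SVP in the gas phase, came out 0.1 kcal/mol too small, which counts as a hit.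

The transition states come next. The bond orders are of Wiberg's kind, in the IAO basis, at B3LYP-D3(BJ)/def2-SVP. The transition state is early in both members. The bonds to ask about are C8-O1, two bonds from C10, and O6-C3, whose O6 is bonded to C10. The two members are about the same in the mean share of their change in bond order that the two forming bonds have made, the share of its change in bond order that O6-C3 has made and the share of its change in bond order that C8-O1 has made, all at the transition state. At the transition state of the trifluoromethyl member, O6-C3 is less advanced than C8-O1. For the evenness of the bond changes, the synchronicity at the transition state of the trifluoromethyl member, 0.38, is smaller than that at the transition state of the methyl member, 0.55. Where the step ends is the remaining question, and there the reaction energy in electronic energy between the separate, relaxed molecules of the two sides at ωB97M-V/def2-TZVP//B3LYP-D3(BJ)/def2-SVP in the gas phase for the methyl member, -30.0 kcal/mol, and that for the trifluoromethyl member, -29.1 kcal/mol, are about the same. Finally, the barrier in electronic energy above the separated molecules at B3LYP-D3(BJ)/def2-SVP in the gas phase for the methyl member, -2.2 kcal/mol, is higher than that for the trifluoromethyl member, -4.6 kcal/mol.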